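`C[C:6](C)=[CH:7]N.N[CH:1]=[O:2]`

Question: what does an amino group on C7 do to the barrier and to the transition state when an alkene and formamide close to an oxetane?

Both reactions use the same carbonyl partner, `N[CH:1]=[O:2]`, whose C1 bears an amino group and is doubly bonded to O2. The alkene of the amino member is `C[C:6](C)=[CH:7]N`, and that of the hydrogen member is `[CH2:7]=[C:6](C)C`. In each, C6 bears two methyl groups. The varied group sits directly on C7, an atom that receives a new bond. As drawn, C6-C1 forms and C7-O2 forms, while C6-C7 drops to a single bond and C1-O2 drops to a single bond. The amino member's step is `C[C:6](C)=[CH:7]N.N[CH:1]=[O:2]>>C[C:6]1(C)[C@H:1](N)[O:2][C@H:7]1N`, and the reacting atoms form a ring of four atoms at the transition state.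

The forecaster reasoned that the barrier would depend on how well C6 could push electron density toward C1 and how well C7 could carry positive charge meanwhile. In the hydrogen member it expected no support for that charge at C7. In the amino member the nitrogen lone pair should make C6 a stronger nucleophile, and the forecaster thought that the charge at C7 would spread onto nitrogen. It therefore expected the amino member to have the lower barrier.

On convention, barriers are counted from the complex of the two partners; unless something else is named they are given in electronic energy, in the gas phase, at ωB97M-V/def2-TZVP//B3LYP-D3(BJ)/def2-SVP. As to which member, the blind forecast that the amino member would have the lower barrier holds: the barrier in electronic energy above the complex of the two partners at ωB97M-V/def2-TZVP//B3LYP-D3(BJ)/def2-SVP in the gas phase for the amino member, 47.7 kcal/mol, is lower than that for the hydrogen member, 65.1 kcal/mol. In the calculation, the barrier in electronic energy above the complex of the two partners at ωB97M-V/def2-TZVP//B3LYP-D3(BJ)/def2-SVP in the gas phase of the amino member lies 17.4 kcal/mol below that of the hydrogen member. On the size of the difference, the blind forecast of 16.0 kcal/mol for the gap by which the amino member would lie below the other, both barriers taken in electronic energy above the complex of the two partners at ωB97M-V/def2-TZVP//B3LYP-D3(BJ)/def2-SVP in the gas phase, came out 1.4 kcal/mol too small, which counts as a hit.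

Now the transition states. The changed group stands on C7. The bond to ask about next is C7-O2: C7-O2 at the transition state of the hydrogen member, 1.91 Å, is shorter than that bond at the transition state of the amino member, 2.21 Å. For the carbon-carbon bond, C6-C1 at the transition state of the hydrogen member, 2.06 Å, is longer than that bond at the transition state of the amino member, 1.79 Å. Throughout, by bond order is meant the Wiberg bond order in the IAO basis, at B3LYP-D3(BJ)/def2-SVP. Within the amino member, C6-C1 is further along than C7-O2 at the transition state of the amino member, whereas at the transition state of the hydrogen member, C7-O2 and C6-C1 are about equally far along. On how evenly the bonds change, the synchronicity at the transition state of the amino member, 0.54, is smaller than that at the transition state of the hydrogen member, 0.96. Averaged over the forming bonds, the mean share of their change in bond order that the two forming bonds have made at the transition state of the hydrogen member, 42%, and that at the transition state of the amino member, 45%, are about the same, and the transition state is central in both members. Where the step ends is also computed: the reaction energy in electronic energy between the minima at the two ends of the path at ωB97M-V/def2-TZVP//B3LYP-D3(BJ)/def2-SVP in the gas phase for the amino member, 8.5 kcal/mol, is lower than that for the hydrogen member, 11.9 kcal/mol.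

Which distance at the transition state goes with the barrier in this pair?

In this pair the lower barrier in electronic energy above the complex of the two partners at ωB97M-V/def2-TZVP//B3LYP-D3(BJ)/def2-SVP in the gas phase goes with the shorter C6-C1 distance at the transition state.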